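Student: How close can one come to the barrier and the saddle-point geometry of this amide fragmentation from the drawing alone?

Let us take one case and go through it. The forecaster had the drawn structures, the list of bonds that change and what was asked; it had no geometry, no bond order and no energy. The drawing is `C[CH2:7][NH:5][C:3](=O)[CH3:1]>>C[CH3:7].O=[C:3]=[N:5][CH3:1]`. In the reactant `C[CH2:7][NH:5][C:3](=O)[CH3:1]`, N5 carries the hydrogen H5, the ethyl carbon C7 and the carbonyl carbon C3, and C3 carries the methyl carbon C1. On the product side stand `C[CH3:7]` and `O=[C:3]=[N:5][CH3:1]`. Reading one side against the other, C7-H5 forms and N5-C1 forms, while N5-H5 breaks, C3-C1 breaks and C7-N5 breaks.

The forecaster reasoned that H5 would have to go from N5 to C7 within a tight triangle of these three atoms. It expected an alkane expelled in this manner to cost a great deal of energy. The forecaster thought that the ethyl group would be a poor leaving group, which in its view should add to the cost. On the geometry, the forecaster judged that the expulsion of ethane would shape the saddle point and that the methyl shift would only be partly begun there. It expected C3-C1 to be stretched noticeably beyond an ordinary single bond. It pictured H5 as partly transferred, so that C7-H5 should be much longer than a finished bond to hydrogen. The forecaster concluded that the changing bonds would be roughly in the middle of their change, and it called the transition state central.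

The saddle point and the energies at ωB97X-D3/def2-TZVP are those of the data set of Grambow, Pattanaik and Green: enthalpies in the gas phase, each side as the set optimised it, the molecules of a side together as one complex. The set checked that the motion of the imaginary mode fits the bonds that change and reports no path followed down from the saddle point. Bond orders (Wiberg, IAO basis) and IAO charges are ours, at B3LYP-D3(BJ)/def2-SVP on the set's geometries, as is any energy named at that level.

Begin with the hydrogen. In the optimised saddle point one finds C7-H5 measuring 1.17 Å at the transition state, set against C7-H5 measuring 1.09 Å in the products' complex. On this distance, the blind forecast of 1.50 Å for C7-H5 at the transition state was 0.33 Å too long. The bond that gives H5 up shows N5-H5 measuring 1.00 Å in the reactant and N5-H5 measuring 1.37 Å at the transition state. For the ethyl carbon and nitrogen, the geometries have C7-N5 measuring 1.45 Å in the reactant and C7-N5 measuring 2.43 Å at the transition state.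

Now the methyl group. The computed structures show C3-C1 measuring 1.51 Å in the reactant and C3-C1 measuring 1.59 Å at the transition state. The forecast of 1.75 Å for C3-C1 was 0.16 Å too long. Its new partner is at a distance, with N5-C1 measuring 2.14 Å, beside N5-C1 measuring 1.43 Å in the products' complex.

How far has each bond come in bond order? For the ethane part, C7-H5 has made 66% of its change in bond order at the transition state, N5-H5 has made 66% of its change in bond order, and C7-N5 has made 74% of its change in bond order. For the methyl part, C3-C1 has made 21% of its change in bond order, and N5-C1 has made 18% of its change in bond order. Over all five, the several forming and breaking bonds have made 49% of their change in bond order on average. As to where the saddle point stands between the two sides, the blind forecast that the transition state would be central holds: the saddle point is central.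

That leaves the energies. From reactant to products the calculation gives a reaction energy that comes to 16.3 kcal/mol. For the way back there is a 74.2 kcal/mol reverse barrier above the products' complex. In the forward direction the data set has a barrier of 90.5 kcal/mol above the reactant. Regarding that height, the blind forecast of 118.0 kcal/mol for the barrier was 27.5 kcal/mol too high.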